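Student: In `N[C:9](=[O:6])[CH:1](N)[C:8](N)=O>>N/[C:9]([O:6][C:8](N)=O)=[CH:1]/N`, what happens at the atoms, and what barrier does the step have?

Tutor: C8-O6 has to form and C1-C8 has to break. The bonds that change in this step: a carbon-oxygen bond forms, a carbon-carbon bond breaks, a carbon-carbon single bond becomes a double bond and a carbon-oxygen double bond becomes a single bond; the members of its class, steps that start from one molecule, drawn from two public data sets and recomputed here, share this pattern. In the steps of one class the same bonds change and the same ones share an atom; the members have at most 10 non-hydrogen atoms.

Start from the reactant. It is one open-chain molecule with three carbons in its backbone. C1 stands in the middle and bears one hydrogen and one amino group, and it is joined to two amide carbons, C8 and C9. Each of those two carries an amino group and a carbonyl oxygen, and O6 is the carbonyl oxygen on C9. C8 is tied to the rest of the molecule by C1-C8 alone, and O6 belongs to the neighbouring amide group. At the saddle point C1, C9, O6 and C8 form a ring of four atoms. C1-C9 rises to a double bond and C9-O6 drops to a single bond. In the product O6 bridges C9 and C8. C8 is now the carbon of a carbamate group, bearing O6, its amino group and its carbonyl oxygen. The new C1-C9 double bond carries a hydrogen and an amino group on C1, and an amino group and O6 on C9.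

Measured from the minimum at the reactant end of the path, the two barriers share one level, B3LYP-D3(BJ)/def2-SVP in the gas phase, which also gave geometries and harmonic frequencies; in this class one molecule passes through the saddle point. No vibration is ever at rest; what all of them keep at absolute zero is the zero-point energy, and its change enters the barrier. This step's barrier: 72.8 kcal/mol in electronic energy, 70.8 kcal/mol with zero-point energy; the correction is -2.0 kcal/mol. Over 244 counted steps of the class: a median correction of -2.4 kcal/mol, -3.3 kcal/mol to -1.3 kcal/mol for four in five; this step's correction lies inside that range. On a further step of the class take 2.4 kcal/mol off the electronic barrier and keep a margin of 1.1 kcal/mol: that held in at least four of five counted steps. For this step the median correction gives 70.4 kcal/mol, the computed barrier 70.8 kcal/mol: a gap of 0.4 kcal/mol, inside the margin.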